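The groups on and next to the reacting atoms can be read from the reaction as drawn: `C=C[C:2]#[N+:6][O-:1].C/[CH:7]=[N:5]/c1ccc(Cl)cc1>>C=C[C:2]1=[N:6][O:1][C@H:7](C)[N:5]1c1ccc(Cl)cc1`. The step drawn here, read from left to right, is a 1,3-dipolar cycloaddition of a nitrile oxide to an imine.

The nitrile oxide is a short chain that runs from a vinyl group through C2 and N6 to a terminal O1. C2 and N6 are linked by a triple bond, and the drawing places a formal positive charge on N6 and a formal negative charge on O1. Beyond N6, the one substituent on C2 is the vinyl group, and C2 carries no hydrogen. The imine has a methyl group and a hydrogen on C7, and C7 is linked to N5 by a double bond. N5 carries no hydrogen: its substituent is a para-chlorophenyl group, joined directly through a ring carbon, with the chlorine at the ring position opposite N5.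

The nitrile oxide brings the three atoms C2, N6 and O1 to the reaction, and the imine brings the two atoms C7 and N5. Two bonds form: C2-N5 joins the carbon of the nitrile oxide to the imine nitrogen, and O1-C7 joins the oxygen to the imine carbon. C2-N6 drops to a double bond, and N5-C7 drops to a single bond. N6-O1 is drawn as a single bond on both sides of the arrow. The vinyl double bond and the chlorine-bearing ring stand unchanged as drawn.

The product holds a new five-membered ring and carries no formal charges. C7, now bonded to O1, N5, the methyl group and a hydrogen, is a stereocentre with one configuration drawn.

The geometries come from B3LYP-D3(BJ)/def2-SVP; the barriers, electronic energies in the gas phase, count from the separated molecules. 13.3 kcal/mol at B3LYP/def2-SVP, 3.9 kcal/mol at B3LYP-D3(BJ)/def2-SVP: this step's barrier moves by -9.4 kcal/mol between the two. That move has a median of -7.6 kcal/mol in its class (50 steps computed alike) and runs from -9.2 kcal/mol to -5.6 kcal/mol in eight of ten: this step lies under the lower end of that span. A next step of this class computed alike: its barrier at B3LYP/def2-SVP plus the class's median, give or take 2.0 kcal/mol, is what to expect at B3LYP-D3(BJ)/def2-SVP: it held in eight of ten or more of these steps. On this step itself 13.3 kcal/mol with the median added gives 5.7 kcal/mol, 1.8 kcal/mol from the 3.9 kcal/mol at B3LYP-D3(BJ)/def2-SVP: within that allowance; the allowance is the longer of the span's two sides, so a step beyond the span's nearer end can still lie within the allowance; taken as it is, the barrier at B3LYP/def2-SVP misses that at B3LYP-D3(BJ)/def2-SVP by 9.4 kcal/mol; this step is one of the 50 steps counted.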